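You can read the groups on the reacting atoms straight off the drawing: `Cl[C:9]#[N+:5][O-:1].C[C:4](C)=[N:7]CC#N>>C[C:4]1(C)[O:1][N:5]=[C:9](Cl)[N:7]1CC#N`. As drawn, from left to right, this step is a 1,3-dipolar cycloaddition of a nitrile oxide to an imine. What does each molecule bring? In the nitrile oxide, a chain of three atoms runs from C9 through N5 to O1. C9 carries chlorine and is triple-bonded to N5, N5 bears a formal positive charge, and O1 bears a formal negative charge. In the imine, C4 carries two methyl groups and is double-bonded to N7, and N7 carries a methylene group that ends in a cyano group. Which bonds have to change? C9-N7 forms and O1-C4 forms, joining the ends of the chain to the two atoms of the imine double bond. C9-N5 drops to a double bond, and N7-C4 drops to a single bond. What is new in the product? It has a five-membered ring with no formal charges, in which C4 now bears O1 and N7 bears C9. Electronic energies in the gas phase, barriers from the separated molecules; both levels on geometries from B3LYP-D3(BJ)/def2-SVP. 10.3 kcal/mol at B3LYP/def2-SVP, 2.2 kcal/mol at B3LYP-D3(BJ)/def2-SVP: this step's barrier moves by -8.1 kcal/mol between the two. Over 72 steps of the class, computed alike, that change has a median of -7.6 kcal/mol; its middle eight tenths run from -8.8 kcal/mol to -5.9 kcal/mol: this step lies inside that span. Take the barrier at B3LYP/def2-SVP of a next step computed alike and add the median of its class; the barrier at B3LYP-D3(BJ)/def2-SVP should lie within 1.7 kcal/mol of that: the sum lay that near in eight of ten or more of the steps counted. For this step the sum of 10.3 kcal/mol and the median is 2.7 kcal/mol; the barrier at B3LYP-D3(BJ)/def2-SVP is 2.2 kcal/mol, 0.5 kcal/mol away, within the allowance; without the median the distance is 8.1 kcal/mol. This step belongs to the 72 steps counted.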